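`[H]/N=[N:9]\[C:7](=O)[O:6][CH3:8]`

What sits at the reacting atoms as drawn? C7 is a carbonyl carbon, bonded to N9 and to the ester oxygen O6. N9 is doubly bonded to a second nitrogen, which bears one hydrogen, and O6 carries the methyl carbon C8. The reactant is the methyl ester of a diazene carboxylic acid, and all three species are drawn neutral, with no formal charge on any atom: `[H]/N=[N:9]\[C:7](=O)[O:6][CH3:8]>>[H]/N=[N:9]/[CH3:8].O=[C:7]=[O:6]`. The class of this step gathers steps that start from one molecule, drawn from two public data sets and recomputed at one level, in each of which, as here, a carbon-nitrogen bond forms, a carbon-nitrogen bond breaks, a carbon-oxygen bond breaks and a carbon-oxygen single bond becomes a double bond. Of a structure only the changing bonds, and which of them have an atom in common, decide on membership; 10 non-hydrogen atoms is the largest member's size.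

Which bonds are lost? Two bonds break. C8-O6 breaks, which takes the methyl group off the ester oxygen, and C7-N9 breaks, which parts the carbonyl carbon from the nitrogen chain.

What is new in the products? C8-N9 forms, which gives methyldiazene, with the methyl group on N9 where the carbonyl carbon stood. C7-O6 rises to a double bond, which gives carbon dioxide, with C7 now bearing two doubly bonded oxygens.

What shape do the reacting atoms take between these two ends? At the saddle point N9, C7, O6 and C8 form a ring of four atoms.

Measured from the minimum at the reactant end of the path, the two barriers share one level, B3LYP-D3(BJ)/def2-SVP in the gas phase, which also gave geometries and harmonic frequencies; in this class one molecule passes through the saddle point. The zero-point energy is the vibrational energy left at absolute zero; the saddle point's share less the starting point's is added to the electronic barrier. A correction of -2.5 kcal/mol leads from this step's barrier of 49.1 kcal/mol in electronic energy to 46.6 kcal/mol with zero-point energy. The class is counted over 123 steps: their median correction is -1.9 kcal/mol, and four in five of them fall between -2.9 kcal/mol and -1.2 kcal/mol; the step told here lies inside that range. For a further step of the class: its electronic barrier less 1.9 kcal/mol, margin 1.0 kcal/mol: enough in at least four of five counted steps. Here: 47.2 kcal/mol with the median correction, 46.6 kcal/mol by the calculation: 0.6 kcal/mol apart, inside the margin.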